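A: The forecaster saw the structures, the bonds that change, the level and the medium; it saw no number of the calculation. The step as drawn is `O=Cc1cccc([C:5]2=[CH:1][C:3](=[O:4])[C:9](=[O:10])[O:7]2)c1>>O=Cc1cccc([C:5]([CH:1]=[C:3]=[O:4])=[O:7])c1.[C-:9]#[O+:10]`. As drawn, from left to right, this step is a loss of carbon monoxide from a furan-2,3-dione to an alpha-oxoketene.

B: What can be read off the drawing?

A: The ring has five members: C5, C1, C3, C9 and O7. C9 bears O10 and C3 bears O4. C5 carries the aryl ring, whose other substituent is a formyl group. Two bonds break, O7-C9 and C9-C3, so C9 leaves with O10. In the chain that stays, O7-C5 rises to a double bond and C3-C1 rises to a double bond, while C1-C5 drops to a single bond; in the carbon monoxide that leaves, C9-O10 rises to a triple bond.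

B: What did the forecaster make of the two breaking bonds?

A: The forecaster reasoned that C9-C3 would be the weaker bond, between two electron-poor carbonyl carbons, and mistook it for the more polarised one, which is in fact O7-C9. It reasoned that C1 and C3 could begin forming the ketene as soon as C9-C3 loosened. The forecaster thought that O7-C9 would keep some ester-like character and lengthen only modestly. So C9-C3 was expected to stretch far more at the transition state.

B: And the barrier?

A: The forecaster reasoned that the gain in entropy at the loosened transition state would lower the free energy relative to the enthalpy. The formyl group was thought to have only a slight effect on the barrier.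

B: And the look of the transition state?

A: The forecaster concluded that it would be central, with C9-C3 largely broken and O7-C9 only beginning to go.

B: Now the calculation. Start from the carbon-oxygen bond.

A: The computed path has an O7-C9 distance of 1.39 Å at the reactant end of the path and an O7-C9 distance of 2.07 Å at the transition state. The forecast of 1.62 Å for O7-C9 was 0.45 Å too short.

B: And the carbon-carbon bond?

A: Here the path has a C9-C3 distance of 1.56 Å at the reactant end of the path and a C9-C3 distance of 2.06 Å at the transition state. The forecast of 2.10 Å for C9-C3 was 0.04 Å too long, which counts as a hit.

B: Before we go on, bond orders are Wiberg bond orders in the IAO basis and charges are IAO charges, at B3LYP-D3(BJ)/def2-SVP. What of the bonds that change only in order?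

A: The saddle point shows an O7-C5 bond order of 1.55 at the transition state, a C3-C1 bond order of 1.44 and a C1-C5 bond order of 1.21. At the two carbonyl ends it has a C3-O4 bond order of 1.95 and a C9-O10 bond order of 2.39.

B: How far have the two breaking bonds come?

A: The optimised structure has an O7-C9 bond order of 0.25 and a C9-C3 bond order of 0.37. O7-C9 has made 75% of its change in bond order, and C9-C3 has made 58% of its change in bond order. The two breaking bonds have made 67% of their change in bond order on average. The blind forecast that the transition state would be central does not hold: this is a late transition state.

B: And the sequence along the path?

A: The path runs in one stage, and along the path O7-C9 changes before C9-C3.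

B: That leaves the energies.

A: First the convention: unless something else is named, an energy here is a free energy (low modes after Grimme, 1 atm) at PBE0-D3(BJ)/def2-SVP on geometries from B3LYP-D3(BJ)/def2-SVP in the gas phase, and a barrier is counted from the minimum at the reactant end of the path. The step carries a reaction energy of 19.3 kcal/mol in free energy (low modes after Grimme, 1 atm) between the minima at the two ends of the path at PBE0-D3(BJ)/def2-SVP//B3LYP-D3(BJ)/def2-SVP in the gas phase. For the crossing itself the calculation gives a barrier in free energy (low modes after Grimme, 1 atm) above the minimum at the reactant end of the path at PBE0-D3(BJ)/def2-SVP//B3LYP-D3(BJ)/def2-SVP in the gas phase that comes to 30.1 kcal/mol. The blind forecast of 32.0 kcal/mol for the barrier in free energy (low modes after Grimme, 1 atm) above the minimum at the reactant end of the path at PBE0-D3(BJ)/def2-SVP//B3LYP-D3(BJ)/def2-SVP in the gas phase was 1.9 kcal/mol too high, which counts as a hit. For steps of this kind the more reliable ωB97M-V/def2-TZVP puts the reaction energy about 15 kcal/mol lower than PBE0-D3(BJ)/def2-SVP does, which would make it about +4 kcal/mol in free energy for this step. For steps of this kind ωB97M-V/def2-TZVP puts the barrier about 7 kcal/mol lower than PBE0-D3(BJ)/def2-SVP does.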